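What does it cost this aryl radical to close a new ring? Look at the reaction as drawn: `[c:4]1cc(CC)cc2c1N(C[CH:2]=[CH2:3])C(=O)[C@]21SC(c2ccc(cc2)C)=NN1>>[CH:2]1CN2c3c(cc(c[c:4]3[CH2:3]1)CC)[C@@]1(SC(=NN1)c1ccc(cc1)C)C2=O`. What happens here is a closure of a six-membered ring by an aryl radical onto an allyl group.

Read the labels with me. C4 is the carbon of the benzene ring that carries the unpaired electron, and it stands next to the ring carbon bearing the amide nitrogen. On its other side sits a ring carbon with one hydrogen, and the ethyl group stands one atom beyond that. The allyl group hangs on that same nitrogen: a methylene, then C2, then the terminal C3.

What has to change? C3-C4 forms. C3-C2, drawn double in the reactant, turns into a single bond. No bond breaks as drawn, and in the product the unpaired electron sits on C2.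

Two distances deserve your attention, then. How near has C3 come to C4 in the transition state? And what has become of C3-C2 there? The drawn double bond shows C3-C2 at 1.32 Å at the start of the path. Now the next picture: you read a C3-C4 distance of 2.32 Å at the transition state, alongside a C3-C2 distance of 1.35 Å at the saddle. The closed ring has a C3-C4 separation of 1.51 Å at the path's product end, with C3-C2 measuring 1.49 Å at the path's product end.

Now to the energies: the scale is gas-phase electronic energy, from the minimum on the reactant side. The geometries and energies rest on OrbMol v2 (a neural network potential). How high is the climb? The step faces a 5.9 kcal/mol barrier. And the balance of the whole step? You get a reaction energy that comes to -37.6 kcal/mol from start to end of the path. The path was traced from a single starting conformer. The potential was fitted to ωB97M-V with def2-TZVPD.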